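Take what is drawn and nothing else: `C/[C-:9]=C(\O)[N+:7](C)(C)[CH3:5]>>C[C:9](=C(O)[N:7](C)C)[CH3:5]`. On N7 sit three methyl groups, one of them C5, and N7 carries a formal positive charge. C9 carries a formal negative charge and one methyl group, and it is double-bonded to a carbon that also bears a hydroxyl group and N7. So N7 and C9 are both joined to that one carbon. In the product, C9 carries two methyl groups, N7 keeps two, and the formal charges are gone. The hydroxyl group and the double bond stay where they are drawn. Two bonds must change: C5-N7 breaks and C5-C9 forms.

None of this gives an energy, so what has to be known? How high is the saddle point of this methyl shift above the reactant? What separates the two ends of the path? And how far do those numbers differ from level to level?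

First, the source of the structures. The saddle point and the minima on both sides were optimised at B3LYP-D3(BJ)/def2-SVP, and every other level here is a single point on those structures. Unless something else is named, an energy here is an electronic energy at B3LYP-D3(BJ)/def2-SVP in the gas phase, and a barrier is counted from the minimum at the reactant end of the path.

What does the climb come to on the level of the geometries themselves? The calculation gives a barrier of 33.1 kcal/mol in electronic energy above the minimum at the reactant end of the path at B3LYP-D3(BJ)/def2-SVP in the gas phase. And the two ends of the path? The step comes out with a reaction energy in electronic energy between the minima at the two ends of the path at B3LYP-D3(BJ)/def2-SVP in the gas phase that comes to -74.0 kcal/mol.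

A sceptic asks next what a change of level does to those two numbers. Computed on the same structures, the step has a barrier of 42.0 kcal/mol in electronic energy above the minimum at the reactant end of the path at M06-2X/def2-TZVP//B3LYP-D3(BJ)/def2-SVP in the gas phase. How large is the shift? In electronic energy in the gas phase, the change from B3LYP-D3(BJ)/def2-SVP to M06-2X/def2-TZVP//B3LYP-D3(BJ)/def2-SVP raises the barrier, counted from the minimum at the reactant end of the path, by 8.8 kcal/mol. The two ends need the same scrutiny, and for them the calculation finds a reaction energy in electronic energy between the minima at the two ends of the path at M06-2X/def2-TZVP//B3LYP-D3(BJ)/def2-SVP in the gas phase that comes to -67.7 kcal/mol.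

One level remains to be examined, again as single points. The saddle point then carries a barrier of 40.4 kcal/mol in electronic energy above the minimum at the reactant end of the path at ωB97M-V/def2-TZVP//B3LYP-D3(BJ)/def2-SVP in the gas phase. What is the shift this time? In electronic energy in the gas phase, the change from B3LYP-D3(BJ)/def2-SVP to ωB97M-V/def2-TZVP//B3LYP-D3(BJ)/def2-SVP raises the barrier, counted from the minimum at the reactant end of the path, by 7.2 kcal/mol. For the two ends, the last question, the step has a reaction energy in electronic energy between the minima at the two ends of the path at ωB97M-V/def2-TZVP//B3LYP-D3(BJ)/def2-SVP in the gas phase that comes to -68.8 kcal/mol.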